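The question is how much the step `C(C(OCn1c2cc(Cl)c(Cl)cc2n[c:8]1[Cl:3])CO)O.C1[NH:4]CCC1>>c12n[c:8](n(COC(CO)CO)c1cc(c(Cl)c2)Cl)[NH+:4]1CCCC1.[Cl-:3]` costs and how long C8-N4 and C8-Cl3 are at its transition state.

The forecaster reasoned that no base was present to take up the proton on N4 and that the product would be a cation paired with chloride. It argued that nothing would screen this separation of charge and that the step would have to pay for it. The forecaster expected C8 to be fairly electrophilic next to a ring nitrogen able to accept negative charge. It thought that the two ring chlorines would withdraw a little more density. Against this, it expected donation into C8 from the alkylated ring nitrogen and a cost to the ring on addition. The forecaster thought that the N4 hydrogen might lean toward the departing chloride and lower the cost somewhat. It judged that this local relief would leave the step expensive. The forecaster pictured N4 nearly bonded at the transition state, since C8 should become tetrahedral-like. It reasoned that the need for chloride to depart would stretch the carbon-chlorine bond clearly beyond its starting length.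

The drawing shows an attack of a neutral amine at a heteroaryl carbon that bears chlorine.

In the reactants C8 bears Cl3 and sits between two ring nitrogens, and N4 is the ring nitrogen of the pyrrolidine and bears one hydrogen. In the products C8-N4 is a new bond, C8-Cl3 is lost, and N4 keeps its hydrogen and carries a positive formal charge beside a chloride ion.

The origin of both geometries and energies is OrbMol v2, which is a neural network potential. Throughout, the zero is the partners' complex, in gas-phase electronic energy, except where stated.

The calculation gives the step a 14.0 kcal/mol barrier. The blind guess of 34.0 kcal/mol for the barrier ended up 20.0 kcal/mol too high. For the whole step it has a -18.1 kcal/mol reaction energy, between the two end minima, the products staying together as an ion pair. The path started from a single starting conformer.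

Next comes the structure of the saddle point. GFN2-xTB provided the Wiberg bond orders and the charges. Of the two partners, the substrate has taken up charge at the saddle point, and the pyrrolidine has given up charge at the saddle point. The saddle point shows a C8-N4 bond order of 0.49 at the transition state beside a C8-Cl3 bond order of 0.87.

The forming bond appears as C8-N4 at 1.43 Å in the path's last minimum and C8-N4 at 1.81 Å in the transition structure. The forecast of 1.68 Å for C8-N4 came out 0.13 Å too short. For the bond to chlorine, the optimised structures have C8-Cl3 at 1.70 Å in the path's first minimum and C8-Cl3 at 1.82 Å in the transition structure. The forecast of 2.25 Å for C8-Cl3 was 0.43 Å too long. The potential aims to copy ωB97M-V/def2-TZVPD. A correction fitted to DFT on steps of this kind lowered the energy of the saddle point by three tenths of a kcal/mol.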